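`CC1(c2c[c:1]([c:2](-[c:3]3[c:5](ccc(CCC(=O)O)[cH:7]3)[O:6][CH2:11]C(F)(F)F)[cH:10]c2N(C(=O)C1)CC)[CH3:9])C`

Two benzene rings are joined here by a single bond, C2-C3. The ring holding C2 is fused to a six-membered lactam, whose nitrogen carries an ethyl group and whose carbon attached to the benzene ring carries a pair of methyl groups. The ring holding C3 carries a trifluoroethoxy group through O6 on C5 and a propanoic acid chain on the carbon next to C7. The lactam carbonyl lies between the nitrogen and a methylene group, and the acid chain runs from the ring through a pair of methylene groups to its carboxylic acid. The structure, with start and end drawn alike, is `CC1(c2c[c:1]([c:2](-[c:3]3[c:5](ccc(CCC(=O)O)[cH:7]3)[O:6][CH2:11]C(F)(F)F)[cH:10]c2N(C(=O)C1)CC)[CH3:9])C`. The part that moves is the bond C2-C3, with each ring carrying its substituents around it. The motion is a turn around the bond between two aromatic rings, through the plane. Next to the axis, C10 bears a hydrogen, C1 bears a methyl group, C7 bears a hydrogen and C5 bears an ether oxygen. A neural network potential named OrbMol v2 supplied energies and structures. At the top C1 faces C7 and C10 faces C5. A second flat form, C1 beside C5, was left out.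

The forecaster read the compound as a biaryl with a genuine ortho group on each ring, the methyl on C1 and the trifluoroethoxy oxygen on C5, and took this passage through the plane to be the favourable route, in which methyl and oxygen stay apart and each side pays only for a substituent pressed against a hydrogen. The methyl against a hydrogen was judged the dearer contact and the compact oxygen somewhat cheaper, perhaps even helped by a weak attraction between H10 and its lone pairs, although the electron-withdrawing trifluoroethyl group was thought to weaken that. Conjugation regained in the plane seemed to offset only a small part of the strain. A little extra cost was added for H7, pushed inward by the neighbouring propanoic acid chain, and for H10, pushed inward by the adjacent ring nitrogen with its ethyl group. Splaying of the bond angles at the ring junction and bending of the rings were expected to relieve the strain and keep the barrier moderate. At the minimum, two ortho groups on opposite rings were taken to push the twist beyond that of plain biphenyl, while the small oxygen was thought to hold it short of perpendicular.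

The potential stands in for ωB97M-V/def2-TZVPD. At the top the angle between the two ring planes comes to 3°; it is about 65° at the outset and about 55° at the finish. The guess of 65° for the twist at the start met the computed value. The torsion angle C1-C2-C3-C5 is 175° at the top. At the top, where C1 meets C7, H9···H7 is down to 1.91 Å. Where C10 passes C5, the nearest approach is H10···O6 at 1.93 Å. C2-C3 passes from 1.49 Å through 1.51 Å at the top to 1.49 Å. The angle C1-C2-C3 reads 125° at the top, against 121° at the outset and 122° at the finish. The group joined through C5-O6 turns as well. Barriers count from the starting minimum, as gas-phase electronic energy. The path crosses a saddle point 13.4 kcal/mol above the start. The path began from a single starting conformer. The forecast of 9.0 kcal/mol for the barrier turned out 4.4 kcal/mol too low. End minus start comes to 0.2 kcal/mol, and the two count as level.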